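How does `O=[C:9]=[CH:6]Cl` join the aldehyde `COC(C[CH:1]=[O:5])OC` into a ring, and how high is the climb on the way there?

Let us take it slowly and begin with the bonds. Two new bonds have to form: C6-C1 and C9-O5. C6 is the carbon that carries the chlorine and one hydrogen, and C1 is the carbonyl carbon of the aldehyde. C9 is the central carbon of the chlorinated molecule, and O5 is the aldehyde oxygen. No bond breaks outright. C6-C9 drops to a single bond, and C1-O5 drops to a single bond. Written with its labels, the whole change is `O=[C:9]=[CH:6]Cl.COC(C[CH:1]=[O:5])OC>>COC(C[C@@H:1]1[C@H:6](Cl)[C:9](=O)[O:5]1)OC`.

Now read the product, `COC(C[C@H]1OC(=O)[C@H]1Cl)OC`. It holds a four-membered ring of three carbons and one oxygen. One ring carbon keeps a doubly bonded oxygen outside the ring, a second carries the chlorine, and the third carries the side chain. The two methoxy groups stay on the end of that side chain, and they take no part in the bond changes.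

So the structures tell us what must happen, and they leave three questions open. How high is the barrier? Where on the path does the transition state lie? And do the two new bonds change together or one after the other?

We need two conventions to answer these. Energies are given in electronic energy at B3LYP-D3(BJ)/def2-SVP in the gas phase, unless something else is named, and a barrier is counted from the complex of the two partners. By bond order is meant the Wiberg bond order in the IAO basis, by charge the IAO charge.

Near the reactant end of the path, the things to look at are the two pairs of atoms that are to be joined. At 1% of the stretch of the path in which the bonds change the electronic energy at B3LYP-D3(BJ)/def2-SVP in the gas phase is 11.7 kcal/mol above the complex of the two partners, with C6-C1 at 2.74 Å (bond order 0.03), C9-O5 at 2.20 Å (0.11).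

Next comes the top of the climb. The calculation finds a barrier in electronic energy above the complex of the two partners at B3LYP-D3(BJ)/def2-SVP in the gas phase that comes to 20.9 kcal/mol, and beside it stands a barrier in electronic energy above the complex of the two partners at ωB97M-V/def2-TZVP//B3LYP-D3(BJ)/def2-SVP in the gas phase that comes to 23.8 kcal/mol.

Where does that summit lie? The transition state comes at 25% of the stretch of the path in which the bonds change, and judged by how far the bond changes have come, the transition state is early.

Does the path pause anywhere between the complex and the ring? The path runs in one stage.

That leaves the question about the two new bonds, and here it helps to look at each of them on its own. C6-C1 is half changed at 38% of the stretch of the path in which the bonds change, and C9-O5 is half changed at 26% of that stretch.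

Then go on to the product end, where the ring stands closed, and look at the same two pairs of atoms once more. At 99% of the stretch of the path in which the bonds change the electronic energy at B3LYP-D3(BJ)/def2-SVP in the gas phase is 13.6 kcal/mol below the complex of the two partners, with C6-C1 at 1.62 Å (bond order 0.93), C9-O5 at 1.38 Å (0.99).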